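As drawn, `[Cl:6][C:7][Cl:1].COC(OC)[C:8]#[C:2]C>>COC(OC)[C:8]1=[C:2](C)[C@@:7]1([Cl:6])[Cl:1]` has two chlorine atoms, Cl6 and Cl1, on C7, a methyl group on C2, and on C8 a carbon that carries two methoxy groups and one hydrogen.

The step drawn here, read from left to right, is an addition of a singlet carbene to an alkyne (a cyclopropene forms).

On the left stand two separate molecules. One is dichlorocarbene, `[Cl:6][C:7][Cl:1]`, in which C7 has two bonds, one to each chlorine, and no hydrogen. The other is `C[C:2]#[C:8]C(OC)OC`, an open-chain alkyne with a triple bond between C2 and C8; each of these two carbons bears a carbon substituent and neither bears a hydrogen. On the right stands one molecule, `COC(OC)[C:8]1=[C:2](C)[C:7]1([Cl:6])[Cl:1]`, with a three-membered ring of C2, C7 and C8. Two bonds are new, C7-C2 and C7-C8, and both end at the carbene carbon. C2-C8, drawn triple on the left, is drawn double in the ring, and no bond is drawn as broken. On the product side C7 is a ring carbon with four single bonds, two of them to chlorine.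

All energies are electronic energies in the gas phase; both levels are run on one set of geometries, from B3LYP-D3(BJ)/def2-SVP; a reaction energy is the difference between the separate, relaxed molecules of the two sides.

This step's reaction energy reads -71.8 kcal/mol at M06-2X/def2-TZVP and -70.0 kcal/mol at ωB97M-V/def2-TZVP: the reaction energy shifts by +1.8 kcal/mol.

In this class, with 239 steps counted, shifts run from +1.9 kcal/mol to +3.4 kcal/mol in eight cases of ten, with a median of +2.7 kcal/mol; this step is among those counted and lies under that span.

Given a further step of the class, the estimate of the reaction energy at ωB97M-V/def2-TZVP is the value at M06-2X/def2-TZVP plus 2.7 kcal/mol; the margin is 0.8 kcal/mol, as far as that span reaches from the median; the margin tells how well the one level can stand in for the other in this class, not how accurate either is.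

Worked on this step, -71.8 kcal/mol plus 2.7 kcal/mol makes -69.1 kcal/mol, against -70.0 kcal/mol at ωB97M-V/def2-TZVP; the difference, 0.9 kcal/mol, is outside the margin.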